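`CC(C)/[CH:9]=[S+:3]/[O-:4].O=[N+]([O-])c1ccc([C:8]#[CH:7])cc1`

The ring in which the bonds change holds five atoms, C9, S3 and O4 of the sulfine and C8 and C7 of the alkyne, in the reaction as drawn: `CC(C)/[CH:9]=[S+:3]/[O-:4].O=[N+]([O-])c1ccc([C:8]#[CH:7])cc1>>CC(C)[C@H:9]1[S:3][O:4][CH:7]=[C:8]1c1ccc([N+](=O)[O-])cc1`. As drawn, from left to right, this step is a 1,3-dipolar cycloaddition of a sulfine (a thiocarbonyl oxide) to an alkyne. The sulfine is a chain of three atoms: C9 carries the isopropyl group and one hydrogen and is doubly bonded to S3, S3 bears the formal positive charge, and O4, singly bonded to S3, bears the formal negative charge. The alkyne has a terminal carbon, C7, with its hydrogen, and an inner carbon, C8, which carries the para-nitrophenyl ring. C9 and O4 are the two ends of the chain, and C8 and C7 are the two atoms of the triple bond, so joining end to end closes a ring. Two bonds form, C9-C8 and O4-C7. C9-S3 drops to a single bond, and C8-C7, a triple bond in the alkyne, stands as a double bond in the product. In the product, S3 is bonded to C9 and O4, O4 to S3 and C7, and C7 to O4, C8 and its hydrogen. The isopropyl group and the aryl ring stand outside the new ring, which holds one sulfur, one oxygen and three carbons. C9 is a stereocentre in the product, drawn with one definite configuration.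

Energies and bond orders now come in. What follows is electronic energy at B3LYP-D3(BJ)/def2-SVP in the gas phase wherever nothing else is named, with each barrier counted from the complex of the two partners. Bond orders are Wiberg bond orders in the IAO basis. What separates C9 from C8 and O4 from C7 on the climb to the transition state? At 26% of the stretch of the path in which the bonds change the electronic energy at B3LYP-D3(BJ)/def2-SVP in the gas phase is 15.3 kcal/mol above the complex of the two partners, with C9-C8 at 2.53 Å (bond order 0.16), O4-C7 at 2.00 Å (0.31). Where does the transition state lie? The transition state comes at 33% of the stretch of the path in which the bonds change. Judged by how far the bond changes have come, the transition state is early. How high does it stand? The climb to it comes out as a barrier in electronic energy above the complex of the two partners at B3LYP-D3(BJ)/def2-SVP in the gas phase that comes to 16.3 kcal/mol. Beside it stands a barrier in electronic energy above the complex of the two partners at ωB97M-V/def2-TZVP//B3LYP-D3(BJ)/def2-SVP in the gas phase that comes to 25.7 kcal/mol. Along the path the bonds change in one stage. How do C9-C8 and O4-C7 stand on the other side of the transition state? At 98% of the stretch of the path in which the bonds change the electronic energy at B3LYP-D3(BJ)/def2-SVP in the gas phase is 38.9 kcal/mol below the complex of the two partners, with C9-C8 at 1.58 Å (bond order 0.95), O4-C7 at 1.37 Å (1.06). Even so, the point at 98% of that stretch is not the path's end: its energy stands 20.0 kcal/mol above the minimum at the product end of the path. The calculation gives a reaction energy in electronic energy between the minima at the two ends of the path at B3LYP-D3(BJ)/def2-SVP in the gas phase that comes to -58.9 kcal/mol. A basis as small as def2-SVP describes oxidised sulfur poorly. B3LYP-D3(BJ)/def2-SVP puts this step's reaction energy too low: on the same geometries ωB97M-V/def2-TZVP gives -47.8 kcal/mol.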